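The 4-methylphenyl member is `Cc1ccc([C@@:3]2(C)[CH2:1][CH:9]=[N:2]2)cc1>>Cc1ccc(/[C:3](C)=[N:2]/[CH:9]=[CH2:1])cc1`, and the 4-pyridyl member is `C[C@@:3]1(c2ccncc2)[CH2:1][CH:9]=[N:2]1>>C/[C:3](c1ccncc1)=[N:2]\[CH:9]=[CH2:1]`. As drawn, from left to right, either reaction is a four-electron ring opening of a 1-azetine. In both members the reacting core stays the same: a four-membered ring of C3, C1, C9 and N2, with C1 a methylene carbon, C9 a ring carbon bearing one hydrogen, and C3 a saturated carbon that carries a methyl group and an aromatic ring. C9 and N2 are joined by a double bond, and N2 is joined to C3 by a single bond. One bond breaks, C1-C3, and the ring opens there; no bond forms between atoms that were apart. C1-C9 rises to a double bond, N2-C3 rises to a double bond, and C9-N2 drops to a single bond. The one group that is changed is the aromatic ring, bonded directly to C3, an atom that loses a bond. The 4-methylphenyl member carries there a six-membered carbon ring with a methyl group opposite the point of attachment; the 4-pyridyl member carries a six-membered ring with a nitrogen atom in that opposite position. Each product is an open chain: a terminal methylene C1 double-bonded to C9, C9 singly bonded to N2, and N2 double-bonded to C3, which keeps its methyl group and its aromatic ring.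

For either member a barrier is the height above the reactant at its lowest located minimum; the kind of energy and the medium stay the same throughout: electronic energy, in the gas phase; no lower barrier is named where the two lie within 1.0 kcal/mol; the energies at both levels rest on the geometries optimised at B3LYP-D3(BJ)/def2-SVP. At B3LYP-D3(BJ)/def2-SVP, the 4-methylphenyl member has a barrier of 30.0 kcal/mol and the 4-pyridyl member one of 31.6 kcal/mol: the 4-methylphenyl member has the lower barrier, by 1.6 kcal/mol. For the 4-methylphenyl member the barrier at B3LYP-D3(BJ)/def2-TZVP is 28.5 kcal/mol, for the 4-pyridyl member it is 30.3 kcal/mol; between the two lies a gap of 1.8 kcal/mol, the 4-methylphenyl member being the lower. The change from B3LYP-D3(BJ)/def2-SVP to B3LYP-D3(BJ)/def2-TZVP moves the 4-methylphenyl member's barrier by -1.5 kcal/mol and the 4-pyridyl member's by -1.3 kcal/mol: the gap (the 4-pyridyl member's barrier less the 4-methylphenyl member's) goes from +1.6 kcal/mol to +1.8 kcal/mol and so moves by 0.2 kcal/mol. Among 399 counted pairs that 336 reactions of the class form, by size, the median move is 1.3 kcal/mol for a barrier and 0.3 kcal/mol for a gap, and eight gaps of ten move by 1.0 kcal/mol or less; 266 of the pairs have a gap that is called at B3LYP-D3(BJ)/def2-SVP: at B3LYP-D3(BJ)/def2-TZVP the order is kept in 243 of these, turned round in none and too close to call in 23; this pair is among those counted. Should a further pair of this class come up, carry the gap over from B3LYP-D3(BJ)/def2-SVP to B3LYP-D3(BJ)/def2-TZVP unchanged and allow 1.0 kcal/mol, which covers eight cases of ten; a barrier by itself moves by 1.3 kcal/mol in the median, at least twice as far as a gap (0.3 kcal/mol); how true either level is lies outside these numbers. Worked on this pair: a move of 0.2 kcal/mol, within the allowance of 1.0 kcal/mol; the order of the two holds, with the 4-methylphenyl member the lower at B3LYP-D3(BJ)/def2-SVP as at B3LYP-D3(BJ)/def2-TZVP.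

How often such an estimate holds was counted on some computed cases of the class; for further cases it may hold less often.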